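Reading the groups off `CC[C:1](=O)[O:3]/[C:2](C)=[N:4]/COC>>CC[C:1](=O)[N:4](COC)[C:2](C)=[O:3]`: C1 is a carbonyl carbon that carries an ethyl group and is tied through O3 to C2. C2 carries a methyl group and a double bond to N4, and N4 carries a methoxymethyl group. The step drawn here, read from left to right, is a Mumm rearrangement. As drawn, N4-C1 forms and O3-C1 breaks, C2-O3 rises to a double bond and C2-N4 drops to a single bond.

The forecaster pictured a tight cycle through O3, C2, N4 and C1 at the transition state. It reasoned that the cost of this cycle would decide the height of the barrier. The ethyl group should make C1 slightly less electrophilic. The ether oxygen should temper the nucleophilicity of N4 a little. The forecaster judged that no conjugating group would give a strong acceleration. It assumed that no solvent would stabilise the polarised transition state.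

The forecaster argued that the product, with two carbonyl groups sharing N4, should be clearly more stable than the reactant. It expected a second strong carbon-oxygen double bond and a carbon-nitrogen single bond to replace a carbon-nitrogen double bond and a weaker carbon-oxygen single bond. The step should run clearly downhill.

Now the energies: the level is ωB97M-V/def2-TZVP//B3LYP-D3(BJ)/def2-SVP in the gas phase, the energies are given in electronic energy and a barrier is counted from the reactant at its lowest located minimum, unless something else is named. The saddle point stands at a barrier of 17.7 kcal/mol at ωB97M-V/def2-TZVP//B3LYP-D3(BJ)/def2-SVP in the gas phase, in electronic energy, above the reactant at its lowest located minimum. The blind forecast of 30.0 kcal/mol for the barrier in electronic energy above the reactant at its lowest located minimum at ωB97M-V/def2-TZVP//B3LYP-D3(BJ)/def2-SVP in the gas phase proved 12.3 kcal/mol too high.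

Next, the functional and basis set. Keeping the structures of the saddle point and of the minima on both sides as B3LYP-D3(BJ)/def2-SVP gave them, the barrier in electronic energy above the reactant at its lowest located minimum in the gas phase is 16.2 kcal/mol at B3LYP-D3(BJ)/def2-SVP, 19.9 kcal/mol at M06-2X/6-311+G(d,p), 17.0 kcal/mol at ωB97X-D/6-311+G(d,p), 17.6 kcal/mol at ωB97X-D/def2-TZVP and 17.7 kcal/mol at ωB97M-V/def2-TZVP. Going through the shifts, in electronic energy in the gas phase, the change from B3LYP-D3(BJ)/def2-SVP to M06-2X/6-311+G(d,p)//B3LYP-D3(BJ)/def2-SVP raises the barrier, counted from the reactant at its lowest located minimum, by 3.7 kcal/mol. Next, in electronic energy in the gas phase, the change from B3LYP-D3(BJ)/def2-SVP to ωB97X-D/6-311+G(d,p)//B3LYP-D3(BJ)/def2-SVP moves the barrier, counted from the reactant at its lowest located minimum, by 0.8 kcal/mol: the two values count as about the same. The third case: in electronic energy in the gas phase, the change from B3LYP-D3(BJ)/def2-SVP to ωB97X-D/def2-TZVP//B3LYP-D3(BJ)/def2-SVP raises the barrier, counted from the reactant at its lowest located minimum, by 1.4 kcal/mol.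

Continuum models come at the end of my list. The barrier, counted from the reactant at its lowest located minimum, moves by 0.3 kcal/mol on the way from the gas phase into a conductor-like polarizable continuum model of acetonitrile, at B3LYP-D3(BJ)/def2-SVP, in electronic energy: the two values count as about the same. A second continuum treatment comes next: the barrier, counted from the reactant at its lowest located minimum, moves by 0.7 kcal/mol on the way from the gas phase into the SMD (solvation model based on density) continuum model of acetonitrile, at B3LYP-D3(BJ)/def2-SVP, in electronic energy: the two values count as about the same. And for the remaining one, the barrier, counted from the reactant at its lowest located minimum, moves by 0.1 kcal/mol on the way from the gas phase into a conductor-like polarizable continuum model of toluene, at B3LYP-D3(BJ)/def2-SVP, in electronic energy: the two values count as about the same.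

The step ends at a reaction energy of -19.5 kcal/mol at ωB97M-V/def2-TZVP//B3LYP-D3(BJ)/def2-SVP in the gas phase, in electronic energy, between the minima at the two ends of the path. It also has a reaction energy of -17.4 kcal/mol at ωB97M-V/def2-TZVP//B3LYP-D3(BJ)/def2-SVP in the gas phase, in electronic energy, between the reactant and the product, each at its lowest located minimum. The blind forecast of -15.0 kcal/mol for the reaction energy in electronic energy between the reactant and the product, each at its lowest located minimum at ωB97M-V/def2-TZVP//B3LYP-D3(BJ)/def2-SVP in the gas phase proved 2.4 kcal/mol too high. The geometry's own level gives a reaction energy of -22.7 kcal/mol at B3LYP-D3(BJ)/def2-SVP in the gas phase, in electronic energy, between the minima at the two ends of the path.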